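Read the bonds off `COc1ccc([C:6]#[CH:3])cc1.C1CO[BH:5]O1>>COc1ccc([C:6](=[CH2:3])[B:5]2OCCO2)cc1`: C6-B5 forms, C3-H5 forms, and B5-H5 breaks. As drawn, from left to right, this step is a hydroboration of an alkyne by a free monomeric borane, boron and hydrogen adding to one side over four centres. On the left, C6 and C3 share a triple bond, and C6 also carries the benzene ring with its methoxy group at the opposite corner. On the right, the two carbons share a double bond. The boron reagent is a five-membered ring of B5, two oxygens and two carbons, and that ring stays whole as B5 joins C6. H5 ends on the terminal carbon C3, which then holds two hydrogens.

A chemist who asks how hard this step is wants one number. Which number is that? How high does the pass stand in bare electronic energy, and what happens to the height once zero-point energy, heat and concentration enter the count?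

All the figures below belong to one and the same saddle point. For the starting figure, what follows is electronic energy at ωB97M-V/def2-TZVP on geometries from B3LYP-D3(BJ)/def2-SVP in the gas phase, with each barrier counted from the separated molecules, wherever nothing else is named. The step faces a barrier of 33.6 kcal/mol at ωB97M-V/def2-TZVP//B3LYP-D3(BJ)/def2-SVP in the gas phase, in electronic energy, above the separated molecules.

Zero-point energy is the first correction, and with it the step faces a barrier of 33.8 kcal/mol at ωB97M-V/def2-TZVP//B3LYP-D3(BJ)/def2-SVP in the gas phase, in electronic energy with zero-point energy, above the separated molecules. The barrier, counted from the separated molecules, moves by 0.2 kcal/mol when electronic energy with zero-point energy takes the place of electronic energy at B3LYP-D3(BJ)/def2-SVP in the gas phase: the two values count as about the same. Enthalpy comes next, with a barrier of 33.3 kcal/mol at ωB97M-V/def2-TZVP//B3LYP-D3(BJ)/def2-SVP in the gas phase, in enthalpy, above the separated molecules. The barrier, counted from the separated molecules, moves by 0.3 kcal/mol when enthalpy takes the place of electronic energy at B3LYP-D3(BJ)/def2-SVP in the gas phase: the two values count as about the same.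

Free energy is the next stop. The harmonic treatment gives a barrier of 46.3 kcal/mol at ωB97M-V/def2-TZVP//B3LYP-D3(BJ)/def2-SVP in the gas phase, in free energy (harmonic, 1 atm), above the separated molecules. The barrier, counted from the separated molecules, rises by 12.7 kcal/mol when free energy (harmonic, 1 atm) takes the place of electronic energy at B3LYP-D3(BJ)/def2-SVP in the gas phase. Treating the low modes after Grimme gives a barrier of 46.8 kcal/mol at ωB97M-V/def2-TZVP//B3LYP-D3(BJ)/def2-SVP in the gas phase, in free energy (low modes after Grimme, 1 atm), above the separated molecules. The barrier, counted from the separated molecules, rises by 13.2 kcal/mol when free energy (low modes after Grimme, 1 atm) takes the place of electronic energy at B3LYP-D3(BJ)/def2-SVP in the gas phase.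

The standard state of a free energy for dissolved molecules is the agreed concentration at which each species is taken to stand. On the molar footing, the harmonic treatment gives a barrier of 44.4 kcal/mol at ωB97M-V/def2-TZVP//B3LYP-D3(BJ)/def2-SVP in the gas phase, in free energy (harmonic, 1 M), above the separated molecules. The barrier, counted from the separated molecules, rises by 10.8 kcal/mol when free energy (harmonic, 1 M) takes the place of electronic energy at B3LYP-D3(BJ)/def2-SVP in the gas phase. The low modes after Grimme give a barrier of 44.9 kcal/mol at ωB97M-V/def2-TZVP//B3LYP-D3(BJ)/def2-SVP in the gas phase, in free energy (low modes after Grimme, 1 M), above the separated molecules. The barrier, counted from the separated molecules, rises by 11.3 kcal/mol when free energy (low modes after Grimme, 1 M) takes the place of electronic energy at B3LYP-D3(BJ)/def2-SVP in the gas phase.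

Where does the step lead? The path ends at a reaction energy of -41.3 kcal/mol at ωB97M-V/def2-TZVP//B3LYP-D3(BJ)/def2-SVP in the gas phase, in electronic energy, between the minima at the two ends of the path. The optimisation method gives a reaction energy of -43.0 kcal/mol at B3LYP-D3(BJ)/def2-SVP in the gas phase, in electronic energy, between the minima at the two ends of the path.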